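The groups on and next to the reacting atoms can be read from the drawing: `O=[S@@:3]1[CH2:7][C:8](c2cccc(F)c2)=[CH:4][CH2:6][O:2]1>>O=[S:3]=[O:2].Fc1cccc([C:8](=[CH2:7])[CH:4]=[CH2:6])c1`. The step drawn here, read from left to right, is a retro-hetero-Diels-Alder loss of sulfur dioxide from a sultine to a diene. The left side is a single molecule, a six-membered ring made up of S3, C7, C8, C4, C6 and O2. S3 is a stereocentre as drawn; it carries an exocyclic oxygen by a double bond, and its two ring bonds run to O2 and to the methylene carbon C7. O2 is joined to a second methylene carbon, C6. Between these two methylene groups lies the ring's carbon-carbon double bond, from C8 to C4. C4 bears one hydrogen and is bonded to C6, while C8 is bonded to C7 and bears a phenyl ring with fluorine meta to the point of attachment. The right side is two molecules. One is sulfur dioxide, made up of S3, O2 and the exocyclic oxygen. The other is the diene, an open chain running C7, C8, C4, C6, with methylene groups at both ends and the fluorinated ring on C8. C7-S3 breaks, and C6-O2 breaks. C7-C8 rises to a double bond, C4-C6 rises to a double bond, and O2-S3 rises to a double bond, while C8-C4 drops to a single bond. The two levels differ in how the energy is computed, not in the structures: the geometries are those of B3LYP-D3(BJ)/def2-SVP; reaction energies are differences between the separate, relaxed molecules of the two sides; the energies are electronic, in the gas phase. At B3LYP-D3(BJ)/def2-SVP this step's reaction energy is 16.5 kcal/mol; at B3LYP-D3(BJ)/def2-TZVP it is 6.0 kcal/mol; that is a shift of -10.5 kcal/mol. For this class (326 counted steps), the median shift is -10.8 kcal/mol and eight of ten fall between -11.6 kcal/mol and -10.1 kcal/mol; among those counted, this step lies inside that span. Given a further step of the class, take 10.8 kcal/mol off the value at B3LYP-D3(BJ)/def2-SVP, and the result estimates that step's reaction energy at B3LYP-D3(BJ)/def2-TZVP, usually to within 0.8 kcal/mol (how far that span reaches from its median); such a margin covers the move from one level to the other and says nothing of the error left at the second. This step by the rule: 16.5 kcal/mol less 10.8 kcal/mol comes to 5.7 kcal/mol; at B3LYP-D3(BJ)/def2-TZVP the calculation gives 6.0 kcal/mol, a gap of 0.3 kcal/mol, inside the margin.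

How often such an estimate holds was counted on some computed cases of the class; for further cases it may hold less often.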